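What sits at the reacting atoms? Read it off the reaction as drawn: `C1CO[B:6]([CH2:3]/[CH:7]=[CH:9]/C2CC2)O1>>C1CO[B:6]([C@H:9](C2CC2)[CH:7]=[CH2:3])O1`. As drawn, from left to right, this step is a 1,3-borotropic shift of an allylboron compound. Start at the boron end of the reactant. B6 is a boron atom with three bonds: two go to oxygen atoms and one goes to the methylene carbon C3. The two oxygen atoms belong to a ring, and what ring is it? Count around it and you find five members: the boron atom, both oxygen atoms and the two methylene carbons of an ethylene bridge. Now walk along the carbon chain. C3 bears two hydrogens and is joined by a single bond to C7. C7 bears one hydrogen and is joined by a double bond to C9. C9 bears one hydrogen and the cyclopropyl group. That group is a three-membered carbon ring. You can see that the double bond is drawn trans: C3 and the cyclopropyl group stand on opposite sides of it. Which bonds have to change? B6-C9 forms and B6-C3 breaks, so boron passes from one end of the three-carbon chain to the other. In the same step, C3-C7 rises to a double bond and C7-C9 drops to a single bond. And what is new in the product? C9 now bears boron, the cyclopropyl group, one hydrogen and a vinyl group made of C7 and C3. With four different substituents, C9 is a new stereocentre, drawn as one configuration, and C3 is now a methylene end. On geometries from B3LYP-D3(BJ)/def2-SVP throughout: electronic energies in the gas phase, with barriers from the reactant at its lowest located minimum. At B3LYP-D3(BJ)/def2-SVP this step's barrier is 43.2 kcal/mol, at ωB97M-V/def2-TZVP 41.8 kcal/mol: a move by -1.4 kcal/mol. In its class, 131 steps computed alike, the same change comes to -1.6 kcal/mol in the median and to between -2.9 kcal/mol and -0.5 kcal/mol in eight of ten: this step lies inside that span. The barrier at B3LYP-D3(BJ)/def2-SVP with the class's median added came within 1.3 kcal/mol of the barrier at ωB97M-V/def2-TZVP in eight of ten or more of these steps: allow for as much on a next step of the class. This step's own sum, 41.6 kcal/mol, misses its barrier at ωB97M-V/def2-TZVP by 0.2 kcal/mol: within the allowance; without the median added the miss is 1.4 kcal/mol; this step is one of the 131 steps counted.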